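`C[N+:6](=[NH:5])[NH-:9].CC(=O)[C:7]#[CH:8]`

I start with what is drawn. N6 carries the methyl group and a formal plus charge. N5 carries a hydrogen and a double bond to N6. N9 carries a hydrogen and a formal minus charge. In the alkyne, C7 bears the acetyl group and C8 bears a hydrogen. The step is `C[N+:6](=[NH:5])[NH-:9].CC(=O)[C:7]#[CH:8]>>CC(=O)[C:7]1=[CH:8][NH:5][N:6](C)[NH:9]1`. The step drawn here, read from left to right, is a 1,3-dipolar cycloaddition of an azimine to an alkyne. I commit to the bonds. N5-C8 is a new bond. N9-C7 is a new bond. N5-N6 drops to a single bond. C8-C7 drops to a double bond. The product as drawn holds a five-membered ring.

How high is the climb? The forecaster reasoned that the dipole would have almost nothing to spread its charges into. It reasoned that the ketone would make the triple bond electron-poor. The forecaster expected a small frontier-orbital gap to ease the barrier. The forecaster thought the step should trade two weak pi bonds for two sigma bonds. It reasoned that the charge separation would vanish and that the step should run downhill.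

Now I need a convention before any number. The level is ωB97M-V/def2-TZVP//B3LYP-D3(BJ)/def2-SVP in the gas phase and the energies are given in electronic energy, unless something else is named; a barrier is counted from the separated molecules. The calculation finds a 10.1 kcal/mol barrier in electronic energy above the separated molecules at ωB97M-V/def2-TZVP//B3LYP-D3(BJ)/def2-SVP in the gas phase. The blind forecast of 7.0 kcal/mol for the barrier in electronic energy above the separated molecules at ωB97M-V/def2-TZVP//B3LYP-D3(BJ)/def2-SVP in the gas phase lies 3.1 kcal/mol under the calculated value.

But where does the count start? The two partners can meet before they react. That minimum is a second starting point. Recounted, the step has a 17.4 kcal/mol barrier in electronic energy above the complex of the two partners at ωB97M-V/def2-TZVP//B3LYP-D3(BJ)/def2-SVP in the gas phase. I check the distance between the two zeros once more, on the method that made the geometries. Counted from the complex of the two partners the barrier in electronic energy at B3LYP-D3(BJ)/def2-SVP in the gas phase is 10.0 kcal/mol higher than counted from the separated molecules. Keep basis-set superposition in mind: with a double-zeta basis, partners that sit close use each other's basis functions, so the complex and the saddle point both come out a few kcal/mol too low relative to the separated molecules.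

Next I keep the structures and change the method. Keeping the structures of the saddle point and of the minima on both sides as B3LYP-D3(BJ)/def2-SVP gave them, the barrier in electronic energy above the separated molecules in the gas phase is 4.9 kcal/mol at B3LYP-D3(BJ)/def2-SVP, 4.5 kcal/mol at B3LYP-D3(BJ)/6-31G(d), 10.6 kcal/mol at ωB97X-D/6-311+G(d,p), 7.7 kcal/mol at ωB97X-D/def2-SVP and 10.1 kcal/mol at ωB97M-V/def2-TZVP. I take the three shifts one by one. Set against B3LYP-D3(BJ)/def2-SVP, B3LYP-D3(BJ)/6-31G(d)//B3LYP-D3(BJ)/def2-SVP moves the barrier, counted from the separated molecules, by 0.4 kcal/mol, which counts as about the same, both in electronic energy in the gas phase. Set against B3LYP-D3(BJ)/def2-SVP, ωB97X-D/def2-SVP//B3LYP-D3(BJ)/def2-SVP raises the barrier, counted from the separated molecules, by 2.8 kcal/mol, both in electronic energy in the gas phase. Set against B3LYP-D3(BJ)/def2-SVP, ωB97X-D/6-311+G(d,p)//B3LYP-D3(BJ)/def2-SVP raises the barrier, counted from the separated molecules, by 5.7 kcal/mol, both in electronic energy in the gas phase.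

Now for where the step leads. The ring is closed, and I want the energy of the whole journey. The path ends with a reaction energy in electronic energy between the minima at the two ends of the path at ωB97M-V/def2-TZVP//B3LYP-D3(BJ)/def2-SVP in the gas phase that comes to -42.9 kcal/mol. Beside it stands a reaction energy in electronic energy between the minima at the two ends of the path at B3LYP-D3(BJ)/def2-SVP in the gas phase that comes to -41.2 kcal/mol. Then comes a reaction energy in electronic energy between the separate, relaxed molecules of the two sides at ωB97M-V/def2-TZVP//B3LYP-D3(BJ)/def2-SVP in the gas phase that comes to -55.8 kcal/mol. The blind forecast of -62.0 kcal/mol for the reaction energy in electronic energy between the separate, relaxed molecules of the two sides at ωB97M-V/def2-TZVP//B3LYP-D3(BJ)/def2-SVP in the gas phase lies 6.2 kcal/mol under the calculated value.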